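Two bonds have to form in `[CH2:1]=[S+:2][O-:3].C/[CH:6]=[CH:5]\c1ccncc1>>C[C@H:6]1[CH2:1][S:2][O:3][C@H:5]1c1ccncc1`: C1-C6 and O3-C5. You have no bond to break outright, yet the drawing asks for two changes of another kind: C1-S2 drops to a single bond, and C6-C5 drops to a single bond. The step drawn here, read from left to right, is a 1,3-dipolar cycloaddition of a sulfine (a thiocarbonyl oxide) to an alkene.

Now read the two partners as you would on the board. In `[CH2:1]=[S+:2][O-:3]` you have three atoms in a row. C1 is a methylene end, joined by a double bond to S2, and S2 carries a formal plus charge. O3 is bonded to S2 and carries a formal minus charge. In `C/[CH:6]=[CH:5]\c1ccncc1` the double bond joins C5 and C6. C6 bears the methyl group and C5 bears the pyridine ring. The labels tell you which end meets which: C1 goes to C6, and O3 goes to C5. S2 stands between C1 and O3, so the new ring closes across that whole chain of three atoms.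

Count the ring in `C[C@H:6]1[CH2:1][S:2][O:3][C@H:5]1c1ccncc1`: three carbons, one sulfur and one oxygen, five atoms in all. It holds C5 and C6 from the alkene, and C1, S2 and O3 from the other partner. The methyl group and the pyridine ring stand on neighbouring ring carbons. In the product S2 and O3 carry no formal charge. That much the drawing gives you; for the rest you need the calculation.

Energies are given in electronic energy at B3LYP-D3(BJ)/def2-SVP in the gas phase, unless something else is named, and a barrier is counted from the complex of the two partners. The transition state computed for this step is the exo one; the endo one lies lower in energy. By bond order is meant the Wiberg bond order in the IAO basis.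

Walk along the path now. Keep your eyes on C1 with C6, and on O3 with C5: at 26% of the stretch of the path in which the bonds change the electronic energy at B3LYP-D3(BJ)/def2-SVP in the gas phase is 17.1 kcal/mol above the complex of the two partners, with C1-C6 at 2.30 Å (bond order 0.25), O3-C5 at 2.46 Å (0.15).

Where does the transition state lie? The transition state comes at 36% of the stretch of the path in which the bonds change. Is that early or late? Judged by how far the bond changes have come, the transition state is early. How high is it? The calculation gives a barrier of 18.5 kcal/mol in electronic energy above the complex of the two partners at B3LYP-D3(BJ)/def2-SVP in the gas phase. Beside that number stands a barrier of 27.4 kcal/mol in electronic energy above the complex of the two partners at ωB97M-V/def2-TZVP//B3LYP-D3(BJ)/def2-SVP in the gas phase.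

Now the two new bonds, C1-C6 and O3-C5. Do they change together or one after the other? Along the path O3-C5 lags behind C1-C6. Along the path the bonds change in one stage. Where is each of them half changed? C1-C6 is half changed at 40% of the stretch of the path in which the bonds change, and O3-C5 is half changed at 61% of that stretch.

Look again at C1-C6 and O3-C5: at 98% of the stretch of the path in which the bonds change the electronic energy at B3LYP-D3(BJ)/def2-SVP in the gas phase is 23.0 kcal/mol below the complex of the two partners, with C1-C6 at 1.54 Å (bond order 0.99), O3-C5 at 1.61 Å (0.86). Note that the point at 98% of that stretch is not the path's end: its energy stands 12.9 kcal/mol above the minimum at the product end of the path. The step has a -35.9 kcal/mol reaction energy in electronic energy between the minima at the two ends of the path at B3LYP-D3(BJ)/def2-SVP in the gas phase. A basis as small as def2-SVP describes oxidised sulfur poorly. B3LYP-D3(BJ)/def2-SVP puts this step's reaction energy too low: on the same geometries ωB97M-V/def2-TZVP gives -29.8 kcal/mol.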